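Student: What has to happen to the bonds when `O=C(C(F)(F)F)[C:2]1=[CH:3][CH2:9][O:1][S@:6](=O)[CH2:5]1>>O=C(C(F)(F)F)[C:2]([CH:3]=[CH2:9])=[CH2:5].O=[S:6]=[O:1]` runs from left to right?

Tutor: Two bonds have to break, C5-S6 and C9-O1. C5-C2, C3-C9 and O1-S6 each rises to a double bond, and C2-C3 drops to a single bond. As drawn, from left to right, this step is a retro-hetero-Diels-Alder loss of sulfur dioxide from a sultine to a diene. The left side is one molecule, a ring of six atoms that runs C2, C3, C9, O1, S6, C5 and back to C2. C2 and C3 share the carbon-carbon double bond of that ring, and C3 carries one hydrogen. C9 and C5 are methylene carbons, with C9 bound to O1 and C5 bound to S6. S6 carries a second oxygen outside the ring by a double bond, and it is drawn as a defined stereocentre. C2 bears the trifluoroacetyl group, attached through its carbonyl carbon. The right side is two molecules. One is the open-chain diene, with methylene ends at C5 and C9 and with C2 and C3 as its inner carbons. The other is sulfur dioxide, whose sulfur S6 holds O1 and the second oxygen.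

Both levels are run on one set of geometries, from B3LYP-D3(BJ)/def2-SVP; reaction energies are differences between the separate, relaxed molecules of the two sides; the energies are electronic, in the gas phase. At B3LYP-D3(BJ)/def2-SVP this step's reaction energy is 20.1 kcal/mol; at B3LYP-D3(BJ)/def2-TZVP it is 9.5 kcal/mol: the reaction energy shifts by -10.6 kcal/mol. In this class, with 326 steps counted, the median shift is -10.8 kcal/mol, with eight of ten between -11.6 kcal/mol and -10.1 kcal/mol; this step, one of those counted, lies inside that span. As to a further step of the class, the estimate of the reaction energy at B3LYP-D3(BJ)/def2-TZVP is the value at B3LYP-D3(BJ)/def2-SVP less 10.8 kcal/mol, usually to within 0.8 kcal/mol, that span's farthest reach from its median; what the margin covers is the shift's spread among the counted steps, not the error of either level. For this step the rule yields 20.1 kcal/mol less 10.8 kcal/mol, that is 9.3 kcal/mol; the value computed at B3LYP-D3(BJ)/def2-TZVP is 9.5 kcal/mol; the two values lie 0.2 kcal/mol apart, inside the margin.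

How often such an estimate holds was counted on some computed cases of the class; for further cases it may hold less often.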